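`CCO[C:6]1=[C:9](Cl)[C@@H:5]2CC[C@H:4]1[C:1]2=[O:3]`

Let me read the drawing. C6 carries the ethoxy group through its oxygen. C9 carries the chlorine. C6 and C9 are joined by a double bond. C9 is bonded to C5, and C6 is bonded to C4. C5 and C4 each carry one hydrogen, and they are the bridgeheads. A chain of two methylene groups links C5 to C4 on one side. On the other side the carbonyl carbon C1 links them as a one-carbon bridge, with O3 on it. The reaction as drawn is `CCO[C:6]1=[C:9](Cl)[C@@H:5]2CC[C@H:4]1[C:1]2=[O:3]>>CCO[C:6]1=[CH:4]CC[CH:5]=[C:9]1Cl.[C-:1]#[O+:3]`. The drawn product side is a six-membered ring with two double bonds, plus carbon monoxide.

As drawn, from left to right, this step is a cheletropic loss of carbon monoxide from a cyclic ketone to a diene.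

Now I list what must change. C5-C1 breaks. C4-C1 breaks. So two bonds break. C5-C9 rises to a double bond. C6-C4 rises to a double bond. C9-C6 drops to a single bond. C1-O3 rises to the triple bond of carbon monoxide.

The ethoxy group stands on C6, at one end of the bond that drops to a single bond. The chlorine stands on C9, at the other end. So the two ends of the bridge are unlike: C4 is next to the ethoxy carbon, and C5 is next to the chlorine carbon.

What should happen, going by these structures? The forecaster expected a strongly downhill step, with a very stable fragment leaving and conjugation gained in the ring. A step of that kind should have an early transition state. The forecaster argued that the orbital pattern would let the developing allylic systems help carbon monoxide away. It expected a barrier beneath what a plain bond homolysis would demand. The ring carbons should take on electron-deficient allyl-like character as the bridge loosens. If C5-C1 stretched ahead, the allyl unit would run from C5 through C9 to C6, with the ethoxy lone pair helping at its terminus. If C4-C1 led, the ethoxy group would sit at the central position of the allyl unit and could give no such help. The forecaster concluded that C5-C1 would change before C4-C1. It expected one stage all the same, with a single transition state and no intermediate.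

Now I follow the path. I need a common yardstick for the energies. Barriers are counted from the minimum at the reactant end of the path; unless something else is named they are given in electronic energy, in the gas phase, at B3LYP-D3(BJ)/def2-SVP. I need one for the bonds as well. Bond orders are Wiberg bond orders in the IAO basis.

The two bonds to watch are C5-C1 and C4-C1, the pair that holds the bridge in place. I pick a point on the climb and read both of them there. At 26% of the stretch of the path in which the bonds change the electronic energy at B3LYP-D3(BJ)/def2-SVP in the gas phase is 26.6 kcal/mol above the minimum at the reactant end of the path, with C5-C1 at 1.87 Å (bond order 0.67), C4-C1 at 1.85 Å (0.68).

Next question: where is the top? The transition state comes at 46% of the stretch of the path in which the bonds change. And how high is it? The calculation gives a 33.9 kcal/mol barrier in electronic energy above the minimum at the reactant end of the path at B3LYP-D3(BJ)/def2-SVP in the gas phase. Beside it stands a 37.7 kcal/mol barrier in electronic energy above the minimum at the reactant end of the path at ωB97M-V/def2-TZVP//B3LYP-D3(BJ)/def2-SVP in the gas phase. On the height, the blind forecast of 22.0 kcal/mol for the barrier in electronic energy above the minimum at the reactant end of the path at B3LYP-D3(BJ)/def2-SVP in the gas phase was 11.9 kcal/mol too low. As for the place of the saddle point, the blind forecast that the transition state would be early does not hold: judged by how far the bond changes have come, the transition state is central.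

Now the sequence. Do the two bridge bonds move one after the other, or as a pair? C5-C1 reaches half of its change at 42% of the stretch of the path in which the bonds change, and C4-C1 reaches half of its change at 43% of that stretch. At the transition state, C5-C1 and C4-C1 are about equally far along. The blind forecast that C5-C1 would change before C4-C1 along the path does not hold: along the path C5-C1 and C4-C1 change together. Regarding the overall shape, the forecast that the path would run in one stage holds: the path runs in one stage.

One thing remains to read: the same two bonds on the other side of the top. At 75% of the stretch of the path in which the bonds change the electronic energy at B3LYP-D3(BJ)/def2-SVP in the gas phase is 25.5 kcal/mol above the minimum at the reactant end of the path, with C5-C1 at 2.41 Å (bond order 0.12), C4-C1 at 2.37 Å (0.15). The point at 75% of that stretch is not the path's end: its energy stands 19.9 kcal/mol above the minimum at the product end of the path. Last comes a reaction energy in electronic energy between the minima at the two ends of the path at B3LYP-D3(BJ)/def2-SVP in the gas phase that comes to 5.6 kcal/mol.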